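For later me: start with what sits on or next to the reacting atoms in `C=C[C:2]([CH:7]=[CH2:4])=[O:1].C[C:3]1=[CH:8]C1>>C=C[C:2]1=[CH:7][CH2:4][C@@H:8]2C[C@:3]2(C)[O:1]1`. As drawn, from left to right, this step is a hetero-Diels-Alder reaction of a heterodiene with an alkene.

The left partner is a ketone with two vinyl groups on its carbonyl carbon C2. One vinyl group supplies C7 and C4: C7 bears one hydrogen and stands between C2 and the terminal methylene C4. The other vinyl group stays on C2 from start to finish and has no bond on the list of changes. O1 is the carbonyl oxygen, bonded to C2 alone. So the four-atom heterodiene runs O1, C2, C7, C4, with a vinyl group on one of its inner atoms.

The right partner is a cyclopropene, and its ring double bond, C3-C8, is the alkene. C3 bears a methyl group and C8 bears a hydrogen, so the two alkene carbons differ. A ring methylene links them, completing the three-membered ring.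

Now the bonds. Two bonds form, C4-C8 and O1-C3. The methylene end of the heterodiene meets the ring carbon that bears the hydrogen, and the oxygen meets the ring carbon that bears the methyl group. C7-C2 rises to a double bond. C4-C7 drops to a single bond, C2-O1 drops to a single bond, and C8-C3 drops to a single bond.

Reading the product atom by atom: the new ring runs O1, C2, C7, C4, C8, C3 and back to O1. C2 now carries O1, the untouched vinyl group and the double bond to C7. C4 keeps its two hydrogens and has C7 and C8 as neighbours. C3 carries the methyl group, O1, C8 and the ring methylene, and has no hydrogen. C8 carries its hydrogen, C4, C3 and the ring methylene. The three-membered ring is still there, sharing C3-C8 with the new ring, and C3 and C8 are drawn as stereocentres.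

At the saddle point the reacting atoms form a ring of six atoms, and the shape is exo. The path was followed from that saddle point down to both ends. What I want from it is how far the two new bonds have come there.

How far a bond has come means the share that it has made of its change in Wiberg bond order between the path's two ends; energies are electronic, at B3LYP-D3(BJ)/def2-SVP, in the gas phase, counted from the complex of the two partners. 14.3 kcal/mol up to the saddle point, -50.5 kcal/mol from end to end of the path. The saddle point in numbers: C4-C8 2.16 Å (bond order 0.34) and O1-C3 2.31 Å (bond order 0.18). 26%: so far, on the mean, the two forming bonds have come at the saddle point; over 165 steps of the class, computed alike, the median is 35%, and the middle eight tenths run from 28% to 42%: this step lies under the lower end of that span. These steps split at their median reaction energy, -29.0 kcal/mol: the more downhill half has its saddle points at a median of 30%, the other half at 39%: in this class the bonds have come less far at the saddle points of the more downhill steps; this step is of the more downhill half. Its class beside two others computed alike, in the order of their median reaction energies; each gives that median and the median of how far the bonds have come at the saddle points: 166 steps of the kind a 1,3-dipolar cycloaddition of a nitrile ylide to an alkene: -61.9 kcal/mol, 23%; this step's own class, 165 steps: -29.0 kcal/mol, 35%; 34 steps of the kind a Nazarov cyclisation: -2.8 kcal/mol, 45%. Of every 100 steps of this step's class 63 have the bond in C4-C8's place further along at the saddle point, 0 the one in O1-C3's place, and in 37 the two are level or no call can be made; in this step C4-C8 is the further along. Eight of ten or more of the steps of this step's class keep within 7 points of its median; allow for as much on a next step of the class; less far the more downhill that next step is. At the more reliable ωB97M-V/def2-TZVP the median reaction energy for the 1,3-dipolar cycloaddition of a nitrile ylide to an alkene would be about -70 kcal/mol in place of -61.9 kcal/mol.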